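Question: for the fragmentation `[H]/N=[C:3]1\[NH:6][CH:7]=N[CH:4]1C>>C[CH:4]1N=[CH:7]1.N=[C:3]=[NH:6]`, how high is the barrier, how long are the breaking bonds at the saddle point, and what does the transition state look like?

On seeing the structures, the forecaster thought of a ring fragmentation in which several bonds change at once. The reactant `[H]/N=[C:3]1\[NH:6][CH:7]=N[CH:4]1C` is a five-membered ring that carries a methyl group on C4 and an exocyclic imine nitrogen on C3. In the drawn products C4-C3 breaks, N6-C7 breaks and C4-C7 forms. The atoms C4 and C7 and the ring nitrogen between them make up the three-membered ring of `C[CH:4]1N=[CH:7]1`, while C3, N6 and the exocyclic nitrogen make up `N=[C:3]=[NH:6]`. The four labelled atoms form a ring of four at the transition state.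

The forecaster reasoned that the departing fragment would profit from its two cumulated double bonds. It reasoned that the small ring with its carbon-nitrogen double bond should be costly to build and that the conjugated amidine unit of the reactant would be given up. The forecaster concluded that the product pair should lie well above the reactant, so the transition state was expected to look like the products. The forecaster argued that the barrier should be high because three bonds change at once and a small ring must be built. The methyl group was expected to help a little by stabilising whatever character develops on C4 as its bond to C3 stretches. For the geometry, the forecaster pictured C4-C3 as considerably stretched and expected N6-C7 to be stretched somewhat less.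

Now the geometry from the calculation. The saddle point shows 1.63 Å for C4-C7 and 2.12 Å for C4-C3 and 1.57 Å for N6-C7 at the transition state. For the bond orders a convention is needed: the charges are IAO charges and the bond orders are of Wiberg's kind, in the IAO basis, at B3LYP-D3(BJ)/def2-SVP on the data set's geometries. The calculation gives a bond order of 0.31 for C4-C3 at the transition state and a bond order of 0.75 for N6-C7. The new bond shows a bond order of 0.61 for C4-C7, and the bond inside the departing fragment shows a bond order of 1.29 for N6-C3. On how far each has changed: C4-C3 stands at 67% of its change in bond order, and N6-C7 stands at 34% of its change in bond order. For the ring-closing bond, C4-C7 stands at 61% of its change in bond order. As an average, the three forming and breaking bonds have made 54% of their change in bond order on average.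

The energies come next, and their convention is this: the level is B3LYP-D3/TZVP in the gas phase and the energies are given in electronic energy, unless something else is named; a barrier is counted from the reactant as the data set optimised it on its own. The RGD1 data set gives the energies, at B3LYP-D3/TZVP; ours, on the set's geometries, are the bond orders and charges, at B3LYP-D3(BJ)/def2-SVP; the set assigned the saddle point to this reaction with a trained classifier, and it reports no path followed from it at a DFT level. The calculation gives a barrier of 121.6 kcal/mol in electronic energy at B3LYP-D3/TZVP in the gas phase (above the reactant as the data set optimised it on its own). For the two sides it gives a reaction energy in electronic energy at B3LYP-D3/TZVP in the gas phase (between the molecules of the two sides, each as the data set optimised it on its own) that comes to 60.8 kcal/mol. For the back reaction it gives a reverse barrier of 60.8 kcal/mol in electronic energy at B3LYP-D3/TZVP in the gas phase (above the separate products, each as the data set optimised it on its own).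

The verdicts follow, item by item. On the carbon-carbon bond that breaks: the blind forecast of 2.25 Å for C4-C3 at the transition state came out 0.13 Å too long, which counts as a hit. On the carbon-nitrogen bond that breaks: the forecast of 2.00 Å for N6-C7 came out 0.43 Å too long. On the position of the saddle point: the blind forecast that the transition state would be late does not hold: the transition state is central. On the barrier: the blind forecast of 55.0 kcal/mol for the barrier in electronic energy at B3LYP-D3/TZVP in the gas phase (above the reactant as the data set optimised it on its own) came out 66.6 kcal/mol too low.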